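This case starts at the reactant end of the path, and the reaction as drawn is `c1ccc([C:1]#[N+:8][CH-:10][C:2]2=[C:4]([CH3:5])CCC2)cc1>>c1ccc(/[CH:1]=[N:8]/[CH:10]=[C:2]2/CCC[C:4]2=[CH2:5])cc1`. As drawn, from left to right, this step is a [1,6] shift of hydrogen from a methyl group, cis to the dipole on the far carbon of the vinyl group, to the nitrile carbon of a C-vinyl nitrile ylide, giving a 2-azatriene. Read from the left side, a phenyl ring carries C1, which is triple-bonded to N8. N8 bears a formal positive charge and is bonded to C10, a carbon with one hydrogen and a formal negative charge. C10 is joined to C2, and C2 is double-bonded to its ring neighbour C4. C4 bears the methyl carbon C5, and H5 is one of the three hydrogens on C5. Besides the phenyl ring, the molecule contains one ring of five carbon atoms. On the right side of the drawing, the former H5 stands on C1. Two drawn changes involve this hydrogen: H5-C5 breaks and H5-C1 forms. In the same step, C5-C4 rises to a double bond, C2-C10 rises to a double bond, C1-N8 drops from a triple to a double bond, and C4-C2 drops to a single bond. The carbon skeleton and N8 stay connected as they were, so the whole change in the drawing lies in where H5 sits and where the multiple bonds stand.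

In what follows, energies are given in electronic energy at B3LYP-D3(BJ)/def2-SVP in the gas phase and a barrier is counted from the minimum at the reactant end of the path, unless something else is named. Likewise, bond orders are Wiberg bond orders in the IAO basis. The path has a single stage. The atom to watch is H5, and the bonds to watch are H5-C5 and H5-C1: at 1% of the stretch of the path in which the bonds change, the electronic energy at B3LYP-D3(BJ)/def2-SVP in the gas phase is 5.0 kcal/mol above the minimum at the reactant end of the path, with H5-C1 at 2.14 Å (bond order 0.05), H5-C5 at 1.11 Å (0.90).

Where on this path does the transition state lie? 63% of the stretch of the path in which the bonds change lies before the transition state. The two forming and breaking bonds have made 44% of their change in bond order at the transition state, on average: by that measure (under 40% early, over 60% late) it is central; where it lies on the way, in per cent of the stretch, is another measure. How high does that transition state stand? The climb comes out as a barrier of 12.1 kcal/mol in electronic energy above the minimum at the reactant end of the path at B3LYP-D3(BJ)/def2-SVP in the gas phase, set beside a barrier of 15.7 kcal/mol in electronic energy above the minimum at the reactant end of the path at ωB97M-V/def2-TZVP//B3LYP-D3(BJ)/def2-SVP in the gas phase. What do H5-C5 and H5-C1 show at the transition state? At 63% of the stretch of the path in which the bonds change, the electronic energy at B3LYP-D3(BJ)/def2-SVP in the gas phase is 12.1 kcal/mol above the minimum at the reactant end of the path, with H5-C1 at 1.43 Å (bond order 0.40), H5-C5 at 1.31 Å (0.53).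

Then the same two bonds, H5-C1 and H5-C5, are the ones to look at again: at 99% of that stretch the energy is -3.4 kcal/mol, with H5-C1 at 1.10 Å (bond order 0.87), H5-C5 at 2.01 Å (0.04). The path goes on beyond the point at 99% of that stretch: the energy there is still 14.9 kcal/mol above the minimum at the product end of the path. The step as drawn has a reaction energy that comes to -18.3 kcal/mol in electronic energy between the minima at the two ends of the path at B3LYP-D3(BJ)/def2-SVP in the gas phase.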